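The starting structure is `c1ccc([CH2:7]/[CH:1]=[CH:9]\[CH:2]=[CH2:5])cc1`. C7 is a benzylic carbon: it bears the phenyl ring, the hydrogen H7 and a bond to C1. From C1 the chain runs through C9 and C2 to C5, which is a terminal methylene end. As drawn, C1 and C9 are joined by a double bond, and so are C2 and C5.

Which bonds must change? In both paths H7-C7 breaks and H7-C5 forms, and C5 becomes a methyl group. C7-C1 rises to a double bond and so does C9-C2, whereas C1-C9 drops to a single bond and C2-C5 drops to a single bond. The list of bonds does not tell the two paths apart.

Where, then, is the fork? It lies in the geometry of the new double bond next to the phenyl ring. The EZ-alkenes path ends at `C/C=C\C=C\c1ccccc1`, the ZZ-alkenes path at `C/C=C\C=C/c1ccccc1`. The whole change on the EZ-alkenes path is written `c1ccc([CH2:7]/[CH:1]=[CH:9]\[CH:2]=[CH2:5])cc1>>c1ccc(/[CH:7]=[CH:1]/[CH:9]=[CH:2]\[CH3:5])cc1`.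

What would one expect from the structures alone? The forecaster reasoned that the electronic event would be identical in both paths and that only the place of the phenyl ring on C7 would differ. The forecaster pictured two positions for that ring, one expected to turn away from the atoms in motion and one expected to turn toward them. With the ring turned away, the forecaster thought that it could stay in conjugation with the developing chain and lend support to C7, an arrangement expected to lead to the EZ-alkenes product. With the ring turned inward, the forecaster argued that it would run into the hydrogens on C5 and into H7, and that it would have to twist out of conjugation to make room. The forecaster judged that both effects would push the same way. The forecaster expected that the EZ-alkenes path would have the lower barrier, by a clear gap.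

Before any energy is named, the convention: energies are given in electronic energy at ωB97M-V/def2-TZVP//B3LYP-D3(BJ)/def2-SVP in the gas phase, unless something else is named, and a barrier is counted from the reactant at its lowest located minimum. On the question of which path: the blind forecast that the EZ-alkenes path would have the lower barrier holds: the barrier in electronic energy above the reactant at its lowest located minimum at ωB97M-V/def2-TZVP//B3LYP-D3(BJ)/def2-SVP in the gas phase on the EZ-alkenes path, 35.4 kcal/mol, is lower than that on the ZZ-alkenes path, 37.8 kcal/mol. The blind forecast of 4.0 kcal/mol for the gap by which the EZ-alkenes path would lie below the other, both barriers taken in electronic energy above the reactant at its lowest located minimum at ωB97M-V/def2-TZVP//B3LYP-D3(BJ)/def2-SVP in the gas phase, came out 1.6 kcal/mol too large, which counts as a hit.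

How do the two barriers stand from the common zero? In the calculation, the barrier in electronic energy above the reactant at its lowest located minimum at ωB97M-V/def2-TZVP//B3LYP-D3(BJ)/def2-SVP in the gas phase of the ZZ-alkenes path lies 2.4 kcal/mol above that of the EZ-alkenes path. The verdict on the fork is that the EZ-alkenes path is favoured over the ZZ-alkenes path, of the paths computed.

How far has the hydrogen travelled at each saddle point? A word on terms comes first: by bond order is meant the Wiberg bond order in the IAO basis, at B3LYP-D3(BJ)/def2-SVP. In the optimised structures, H7-C7 at the EZ-alkenes transition state, 1.42 Å, is shorter than H7-C5, 1.46 Å, and H7-C5 at the ZZ-alkenes transition state, 1.44 Å, and H7-C7, 1.45 Å, are about the same. As for the progress of the two bonds to the hydrogen, H7-C7 and H7-C5 are about equally far along at the EZ-alkenes transition state, and at the ZZ-alkenes transition state, H7-C7 and H7-C5 are about equally far along.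

Where along the path does each saddle point lie? By the computed bond orders, the transition state is central in both paths. Set side by side, the two paths are about the same in the H7-C5 distance, the H7-C7 distance, the mean share of their change in bond order that the two forming and breaking bonds have made and the synchronicity, all at the transition state.

What of the two product sides? For the two dienes, the reaction energy in electronic energy between the separate, relaxed molecules of the two sides at ωB97M-V/def2-TZVP//B3LYP-D3(BJ)/def2-SVP in the gas phase on the EZ-alkenes path, -4.7 kcal/mol, is lower than that on the ZZ-alkenes path, -2.5 kcal/mol.

One question remains: what do the barriers look like at the level of the geometries themselves? There, the barrier in electronic energy above the reactant at its lowest located minimum at B3LYP-D3(BJ)/def2-SVP in the gas phase on the ZZ-alkenes path, 33.4 kcal/mol, is higher than that on the EZ-alkenes path, 31.1 kcal/mol.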